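Read from the structures as drawn, `C[CH2:5][C@@H:9](O)[CH2:4][OH:3]>>C/[CH:5]=[CH:9]\O.[O:3]=[CH2:4].[H][H]` starts from a single four-carbon diol, `C[CH2:5][C@@H:9](O)[CH2:4][OH:3]`, in which C5 bears a methyl group and the hydrogen H5, the stereocentre C9 bears a hydroxyl group and one hydrogen, and the chain end C4 bears two hydrogens and the hydroxyl oxygen O3, which carries H3. The steps classed with this one are steps that start from one molecule, taken from two public data sets and computed anew; they share one pattern of bonds with it: a hydrogen-hydrogen bond forms, a carbon-carbon bond breaks, a carbon-hydrogen bond breaks, a hydrogen-oxygen bond breaks, a carbon-carbon single bond becomes a double bond and a carbon-oxygen single bond becomes a double bond. For the class it counts which bonds change and which of them share an atom, nothing else in the molecule; no member has more than 8 non-hydrogen atoms. Three bonds break in this step: C5-H5, O3-H3 and the chain bond C9-C4. One bond forms, H5-H3, joining the hydrogen from carbon to the hydrogen from oxygen. C5-C9 rises to a double bond, and C4-O3 rises to a double bond. At the saddle point the reacting atoms form a ring of six atoms, in which H3 and H5 are neighbours. Three molecules are drawn as products. The enol `C/[CH:5]=[CH:9]\O` holds the new double bond C5-C9, with C5 now bearing the methyl group and one hydrogen, and C9 bearing the hydroxyl group and one hydrogen. Formaldehyde `[CH2:4]=[O:3]` holds the new double bond C4-O3, with two hydrogens on C4 and none on O3. Molecular hydrogen `[H][H]` holds H3 and H5. One level throughout, B3LYP-D3(BJ)/def2-SVP, geometries and harmonic frequencies included; 298.15 K, an ideal gas at 1 atm; in this class one molecule passes through the saddle point; each barrier is taken from the minimum at the reactant end of the path. Three terms lead from the electronic barrier to the free energy of activation: zero-point energy, thermal enthalpy, and minus the temperature times the entropy, each as a change. For this step the calculation gives 85.1 kcal/mol in electronic energy and 76.7 kcal/mol in free energy: its correction is -8.4 kcal/mol. -0.9 kcal/mol is the entropy term by itself: translation and nearly all rotation of the single molecule carry through to the saddle point unchanged. 41 steps of the class are counted: their median correction is -7.5 kcal/mol, and four of five run from -8.7 kcal/mol to -5.5 kcal/mol; this step's correction lies inside that range. To estimate a further step of this class, take 7.5 kcal/mol off its electronic barrier and expect to be within 2.0 kcal/mol, as for at least four in five counted steps. For this step the median correction gives 77.6 kcal/mol, the computed barrier 76.7 kcal/mol: a gap of 0.9 kcal/mol, inside the margin. B3LYP-D3(BJ)/def2-SVP puts this step's electronic barrier too low: on the same geometries ωB97M-V/def2-TZVP gives 95.2 kcal/mol.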